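I start at the reactant end of the path and I read the drawing, `c1cc([C:1](c2ccncc2)=[CH:9][CH2:8][N:2]=[N+:3]=[N-:7])ccn1>>c1cc([C:1](c2ccncc2)([N:7]=[N+:3]=[N-:2])[CH:9]=[CH2:8])ccn1`. Left side: C1 carries two pyridine rings and is double-bonded to C9. Each ring has six atoms, and each is joined through the carbon opposite its ring nitrogen. C9 is bonded to C8, and C8 holds the azide through N2. The nitrogens run N2, N3, N7. N3 has the formal plus charge and N7 the formal minus charge.

Right side: C1 still carries both rings, and it now holds N7. The nitrogens run N7, N3, N2, and the formal minus charge stands on N2. C8 and C9 are now the double bond, with C8 a methylene end.

I write the bond changes down. N7-C1 forms. N2-C8 breaks. C9-C1 drops to a single bond. C8-C9 rises to a double bond. I trace the atoms in one line: N7, N3, N2, C8, C9, C1. The new bond joins the two ends of that line, and the old bond goes from its middle.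

As drawn, from left to right, this step is a [3,3]-sigmatropic shift of an allylic azide (Winstein rearrangement).

I fix my terms next, then I walk the path. Barriers are counted from the minimum at the reactant end of the path; unless something else is named they are given in electronic energy, in the gas phase, at B3LYP-D3(BJ)/def2-SVP. The bond orders are of Wiberg's kind, in the IAO basis and the charges are IAO charges.

My eye goes to N2-C8 and N7-C1 on the climb. In the calculation, at 23% of the stretch of the path in which the bonds change the electronic energy at B3LYP-D3(BJ)/def2-SVP in the gas phase is 20.4 kcal/mol above the minimum at the reactant end of the path, with N7-C1 at 2.44 Å (bond order 0.11), N2-C8 at 1.85 Å (0.62).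

How high is the barrier? The calculation gives a 26.3 kcal/mol barrier in electronic energy above the minimum at the reactant end of the path at B3LYP-D3(BJ)/def2-SVP in the gas phase. Beside it I place a 29.4 kcal/mol barrier in electronic energy above the minimum at the reactant end of the path at ωB97M-V/def2-TZVP//B3LYP-D3(BJ)/def2-SVP in the gas phase.

Where does the transition state lie? The transition state lies at 51% of the stretch of the path in which the bonds change.

How far have the bond changes come there? Judged by how far the bond changes have come at the transition state, 54% on average (under 40% early, over 60% late), the transition state is central; the per cent of the stretch says where it lies on the way, which is another measure.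

Which of the two bonds is further along at that point? N2-C8 is further along than N7-C1 at the transition state.

Do N2-C8 and N7-C1 change together or one after the other? Along the path N2-C8 changes before N7-C1. I pin each bond down. N2-C8 is half changed at 34% of the stretch of the path in which the bonds change, and N7-C1 is half changed at 64% of that stretch. The path runs in one stage.

I turn to N7-C1 and N2-C8 once again. On the computed path, at 98% of the stretch of the path in which the bonds change the electronic energy at B3LYP-D3(BJ)/def2-SVP in the gas phase is 14.0 kcal/mol above the minimum at the reactant end of the path, with N7-C1 at 1.56 Å (bond order 0.84), N2-C8 at 2.77 Å (0.03). At 98% of that stretch the path is not yet at its end: the energy there lies 6.6 kcal/mol above the minimum at the product end of the path. The step has a reaction energy of 7.4 kcal/mol in electronic energy between the minima at the two ends of the path at B3LYP-D3(BJ)/def2-SVP in the gas phase.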